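The forecaster could see the drawn structures, the list of bonds that change, the level of theory and the medium; no length, no bond order and no energy of the calculation lay before it. The step is `[H]/N=C(/C[N:8](N)[CH2:3][CH3:1])[C:7]#[N:6]>>[H]/N=C1/C[N:8](N)/[C:7]1=[N:6]\[H].[CH2:1]=[CH2:3]`. In the reactant `[H]/N=C(\[C:7]#[N:6])C[N:8](N)[CH2:3][CH3:1]` the nitrogen N8 carries an amino group, an ethyl group made of C3 and C1, and a methylene group that joins it to an imine carbon. That imine carbon also bears the cyano group made of C7 and N6. On the product side stand `[H]/N=C1/C[N:8](N)/[C:7]1=[N:6]\[H]` and `[CH2:1]=[CH2:3]`. Between the two pictures N8-C7 forms and N6-H1 forms, while C1-H1 breaks and C3-N8 breaks. C7-N6 drops to a double bond, and C3-C1 rises to a double bond. The new bond from N8 to C7 makes a ring of four atoms in the product. The reacting atoms C1, H1, N6, C7, N8 and C3 make a ring of six at the saddle point.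

The forecaster reasoned that a cyano group should be a reluctant partner, with a strong triple bond and a carbon that it thought would attract the nitrogen only weakly. It reasoned that the small ring with its two imine groups would place the products above the reactant in energy, even with ethylene released. The forecaster judged the amino group on N8 and the nearness of the cyano group to be aids of small weight against the expected cost of breaking two bonds at once. The forecaster therefore expected a high barrier. The forecaster argued that a step that costs energy should have a transition state like the product, and it guessed a late one. H1 was expected to sit close to N6, and N8-C7 was expected to be tighter than in an ordinary nucleophilic approach.

The geometry of the saddle point comes next. The calculation gives lengths of 1.55 Å for N8-C7 and 1.21 Å for N6-H1 and 1.58 Å for C1-H1 and 1.70 Å for C3-N8 at the transition state. How far each bond has changed needs a measure: the bond orders are of Wiberg's kind, in the IAO basis and the charges are IAO charges, at B3LYP-D3(BJ)/def2-SVP on the data set's geometries. For the ring-closing bond the calculation gives a bond order of 0.79 for N8-C7 at the transition state, and for the bond that receives the hydrogen it gives a bond order of 0.55 for N6-H1. On the two bonds that break: the bond order of C3-N8 at the transition state, 0.69, is larger than that of C1-H1, 0.34. The cyano group shows a bond order of 2.02 for C7-N6 at the transition state, and the ethyl carbons show a bond order of 1.24 for C3-C1. Expressed as shares of the whole change, N8-C7 stands at 70% of its change in bond order, and C3-N8 stands at 31% of its change in bond order. On the hydrogen transfer: C1-H1 and N6-H1 are about equally far along at the transition state. Over the set, the four forming and breaking bonds have made 56% of their change in bond order on average at the transition state, and the calculation gives a synchronicity of 0.85 at the transition state. The charges at the two ends of the transfer are C1 with a charge of -0.56 e at the transition state and N6 with a charge of -0.40 e.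

The energies follow one convention: the level is B3LYP-D3/TZVP in the gas phase and the energies are given in electronic energy, unless something else is named; a barrier is counted from the reactant as the data set optimised it on its own. The saddle point and the energies, at B3LYP-D3/TZVP, come from the RGD1 data set, which assigned the saddle point to this reaction with a trained classifier and reports no path followed from it at a DFT level; ours, on the data set's geometries, are the bond orders and charges, at B3LYP-D3(BJ)/def2-SVP. For the forward step the calculation gives a barrier of 78.1 kcal/mol in electronic energy at B3LYP-D3/TZVP in the gas phase (above the reactant as the data set optimised it on its own). Between the two sides it gives a reaction energy in electronic energy at B3LYP-D3/TZVP in the gas phase (between the molecules of the two sides, each as the data set optimised it on its own) that comes to 28.5 kcal/mol. For the back reaction, ethylene adding to the four-membered ring, it gives a 49.6 kcal/mol reverse barrier in electronic energy at B3LYP-D3/TZVP in the gas phase (above the separate products, each as the data set optimised it on its own).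

The verdicts can now be set beside these numbers, item by item. On the height of the barrier: the blind forecast of 50.0 kcal/mol for the barrier in electronic energy at B3LYP-D3/TZVP in the gas phase (above the reactant as the data set optimised it on its own) lies 28.1 kcal/mol under the calculated value. On the ring-closing bond: the blind forecast of 2.00 Å for N8-C7 at the transition state is 0.45 Å longer than the calculated value. On the bond from N6 to the hydrogen: the forecast of 1.35 Å for N6-H1 is 0.14 Å longer than the calculated value and counts as a hit. On the position of the saddle point: the blind forecast that the transition state would be late does not hold: the transition state is central.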